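The bonds to make and break, read off `CC[C:4](C)=[C:7]=O.O=[C:9]=[CH:3]C(F)(F)F>>CC[C@:4]1(C)[C:7](=O)[C@@H:3](C(F)(F)F)[C:9]1=O`: C4-C9 forms, C7-C3 forms, C4-C7 drops to a single bond, and C3-C9 drops to a single bond. None of the bonds is marked as breaking outright, so all the atoms on the left reappear on the right, now in one molecule. On the left stand two ketenes, each with a carbon-carbon double bond that shares its central carbon with a carbon-oxygen double bond. In the ketene with the two alkyl groups, C7 is the central carbon and C4 is the substituted end, carrying an ethyl group and a methyl group and no hydrogen. In the ketene with the trifluoromethyl group, C9 is the central carbon and C3 is the substituted end, carrying that group and one hydrogen. On the right stands a four-membered ring made only of carbons, with two carbonyl groups on it.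

The step drawn here, read from left to right, is a [2+2] cycloaddition of two ketenes to a cyclobutane-1,3-dione.

Now the account, atom by atom, for my own later use. C4 takes on C9 as a new neighbour, and C7 takes on C3. The pairing is crosswise: each new bond joins the central carbon of one ketene to the substituted end of the other. Going round the product ring gives C4, C7, C3, C9 and back to C4, so the two substituted carbons stand across the ring from each other, and the two carbonyl carbons do too. C7 and C9 each keep their oxygen as a carbonyl group, and each now sits between C4 and C3. C4 ends up with four carbon neighbours: the ethyl group, the methyl group, C7 and C9. C3 ends up with its hydrogen, the trifluoromethyl group, C7 and C9. The three fluorines sit on the carbon next to C3, one bond out from the reacting atoms. The ethyl and methyl groups sit directly on C4. The product is drawn with a defined configuration at C4 and at C3.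

At B3LYP-D3(BJ)/def2-SVP in the gas phase: electronic energies, counted from the complex of the two partners; a bond's progress is the share made of its change in Wiberg bond order between the path's two ends. The barrier comes to 15.3 kcal/mol, the reaction energy to -23.6 kcal/mol. At the saddle point C4-C9 measures 1.68 Å (bond order 0.71) and C7-C3 measures 2.54 Å (bond order 0.16). 47%: so far, on the mean, the two forming bonds have come at the saddle point; over 68 steps of the class, computed alike, the median is 39%, and the middle eight tenths run from 29% to 47%: this step lies at the upper edge of that span. Halved at the median of their reaction energies, -27.8 kcal/mol, these steps show a median of 33% at the saddle points of the more downhill half and of 43% in the other half: in this class the bonds have come less far at the saddle points of the more downhill steps; this step is of the less downhill half. Three classes computed alike, in the order of their median reaction energies, each with that median and with the median of how far the bonds have come at its saddle points: 223 steps of the kind a 1,3-dipolar cycloaddition of a nitrone to an alkyne: -43.3 kcal/mol, 31%; this step's own class, 68 steps: -27.8 kcal/mol, 39%; 46 steps of the kind a 1,3-shift of a silyl group from nitrogen to oxygen: +9.2 kcal/mol, 51%. In 99 of every 100 steps of this step's class the bond that stands in C4-C9's place is further along at the saddle point than the one in C7-C3's, in 1 the other way round; in 0 the two are level or no call can be made; in this step C4-C9 is the further along.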